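Two bonds have to be made in `[N-:9]=[N+:1]=[O:4].COC(=O)O[CH:6]=[CH2:5]>>COC(=O)O[C@H:6]1[N:9]=[N:1][O:4][CH2:5]1`: O4-C5 and N9-C6, and no bond breaks outright as drawn. As drawn, from left to right, this step is a 1,3-dipolar cycloaddition of nitrous oxide to an alkene. Nitrous oxide is the chain N9, N1, O4: the end nitrogen N9 carries the formal negative charge, the central N1 carries the formal positive charge, and N1 is joined by double bonds to both N9 and O4. The alkene is methyl vinyl carbonate. Its carbon-carbon double bond joins C5, a methylene end with two hydrogens, to C6, which bears one hydrogen and the carbonate oxygen. That oxygen links C6 to a carbonyl carbon, which also bears a methoxy group. O4 attaches to the unsubstituted C5, and N9 attaches to C6, the carbon that carries the carbonate. O4-N1 drops to a single bond, and C5-C6 drops to a single bond. What is new in the product is a neutral five-membered ring containing a nitrogen-nitrogen double bond, in which C5 is a methylene bound to O4 and C6 is a stereocentre bearing N9 and the carbonate oxygen. Both barriers are electronic energies in the gas phase, counted from the separated molecules, on geometries from B3LYP-D3(BJ)/def2-SVP. At B3LYP-D3(BJ)/def2-SVP this step's barrier is 28.1 kcal/mol, at B3LYP-D3(BJ)/def2-TZVP 31.5 kcal/mol: a move by +3.4 kcal/mol. Among the 284 steps of its class computed alike the median move is +3.4 kcal/mol; between +3.0 kcal/mol and +4.0 kcal/mol lie eight of ten: this step lies inside that span. The class's median added to the barrier at B3LYP-D3(BJ)/def2-SVP estimates the barrier at B3LYP-D3(BJ)/def2-TZVP for a next step computed alike, 0.6 kcal/mol being the allowance: eight of ten or more of the steps counted came within the allowance. Before anything is added, this step's two barriers stand 3.4 kcal/mol apart; adding the median gives 31.5 kcal/mol and leaves 0.0 kcal/mol: within the allowance. This step belongs to the 284 steps counted.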